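Two small carbonyl compounds stand side by side. In `C[CH:5]=[O:2]` the carbonyl carbon C5 bears a methyl group and a hydrogen, and its double bond goes to O2. The same molecule drawn as `O=[CH:5][CH3:3]` labels that methyl carbon C3. In `C[C:4](=O)[NH2:7]` the carbonyl carbon C4 bears a methyl group and the amino nitrogen N7. The same molecule drawn as `C[C:4](N)=[O:8]` labels its carbonyl oxygen O8.

Which bonds change? This pair has two channels, and each one joins the two molecules into a single product.

Channel 1 is drawn as `C[CH:5]=[O:2].C[C:4](=O)[NH2:7]>>C[C@H:5]([O:2][C:4](C)=O)[NH2:7]`. N7-C5 forms, C4-O2 forms, C4-N7 breaks, and C5-O2 drops to a single bond. In the product, C5 bears N7 and O2, and O2 is bonded to C4, which keeps its methyl group and its other oxygen.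

Channel 2 is drawn as `C[C:4](N)=[O:8].O=[CH:5][CH3:3]>>C[C:4](N)([O:8][CH:5]=O)[CH3:3]`. C4-C3 forms, C5-O8 forms, C3-C5 breaks, and C4-O8 drops to a single bond. In the product, C4 bears two methyl groups, a nitrogen and O8, and O8 is bonded to C5, which keeps its double bond to its own oxygen.

At the saddle point of each channel the reacting atoms form a ring of four atoms.

What would one expect from the structures alone? The forecaster thought that the comparison came down to which bond of the amide would be exchanged. The forecaster reasoned that N7 with its lone pair could bond readily to C5. It reasoned that O2 would offer its lone pairs to C4 as well. For channel 2 the forecaster argued that a methyl group had no lone pair and could not bridge two carbons comfortably. It reasoned that a carbon-carbon sigma bond was strong and nonpolar. The forecaster expected that cleaving such a bond within a four-center ring would be more costly than shifting a nitrogen. The forecaster mistakenly thought that the amide oxygen would be a weaker nucleophile too, though it is in fact more nucleophilic than either the amide nitrogen or the aldehyde oxygen. The forecaster expected that channel 1 would have the lower barrier, and it guessed a value for the gap between the two.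

Energies are given in electronic energy at B3LYP-D3/TZVP in the gas phase, unless something else is named, and a barrier is counted from the separate reactants, each as the data set optimised it on its own. The energies are the RGD1 data set's own, at B3LYP-D3/TZVP; the set assigned each saddle point to its reaction with a trained classifier and reports no path followed from any of them at a DFT level; bond orders and charges are ours, at B3LYP-D3(BJ)/def2-SVP on the data set's geometries. The blind forecast that channel 1 would have the lower barrier holds: the barrier in electronic energy at B3LYP-D3/TZVP in the gas phase (above the separate reactants, each as the data set optimised it on its own) on channel 2, 66.3 kcal/mol, is higher than that on channel 1, 37.9 kcal/mol. On the size of the gap, the blind forecast of 20.0 kcal/mol for the gap by which channel 1 would lie below the other, both barriers taken in electronic energy at B3LYP-D3/TZVP in the gas phase (above the separate reactants, each as the data set optimised it on its own), came out 8.4 kcal/mol too small.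

The calculation finds that the barrier in electronic energy at B3LYP-D3/TZVP in the gas phase (above the separate reactants, each as the data set optimised it on its own) of channel 2 lies 28.4 kcal/mol above that of channel 1. No winner is named among these channels: the data set holds further channels from this reactant that are not told here.

Bond orders are Wiberg bond orders in the IAO basis and charges are IAO charges, at B3LYP-D3(BJ)/def2-SVP on the data set's geometries. How far has each changing bond come at the saddle points?

On the two bonds that form in channel 1, N7-C5 has made 71% of its change in bond order at the transition state of channel 1, and C4-O2 has made 27% of its change in bond order. For the bond that breaks, C4-N7 has made 41% of its change in bond order. At the transition state of channel 1, C4-O2 is less advanced than N7-C5, and at the transition state of channel 1, C4-N7 is less advanced than N7-C5.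

In channel 2, C4-C3 has made 30% of its change in bond order at the transition state of channel 2, and C5-O8 has made 58% of its change in bond order. For the bond that breaks there, C3-C5 has made 59% of its change in bond order. At the transition state of channel 2, C4-C3 is less advanced than C5-O8, and C3-C5 and C5-O8 are about equally far along at the transition state of channel 2.

Where does each saddle point stand between its two sides? The transition state is central in both channels.

What charges do the ring atoms carry? The ring of channel 1 holds C4 with a charge of 0.49 e at the transition state of channel 1 and C5 with a charge of 0.26 e. Its other two atoms are O2 with a charge of -0.63 e and N7 with a charge of -0.34 e. The ring of channel 2 holds C4 with a charge of 0.44 e at the transition state of channel 2 and C5 with a charge of 0.35 e. Its other two atoms are O8 with a charge of -0.42 e and C3 with a charge of -0.58 e.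

What remains is the energy of the two products. The reaction energy in electronic energy at B3LYP-D3/TZVP in the gas phase (between the molecules of the two sides, each as the data set optimised it on its own) on channel 2, -2.7 kcal/mol, is higher than that on channel 1, -8.0 kcal/mol.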